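Four bonds have to change in `O=[c:3]1[o:4][n:6][c:5](-[c:7]2ccc(Cc3ccccc3)nc2)[o:1]1>>O=[C:3]=[O:4].c1ccc(Cc2cc[c:7]([N:6]=[C:5]=[O:1])cn2)cc1`: C7-N6 forms, while C7-C5, N6-O4 and C3-O1 break. As drawn, from left to right, this step is a loss of carbon dioxide from a dioxazolone to an isocyanate (the Lossen type). The reactant carries a five-membered ring of C3, O4, N6, C5 and O1, with an exocyclic oxygen on C3 and a pyridine ring joined to C5 through its ring carbon C7. A benzyl group stands on the pyridine ring, on the carbon next to the ring nitrogen, and no bond of that group changes as drawn. Breaking C7-C5 takes the pyridine ring off C5, and the new bond C7-N6 puts it on nitrogen. Breaking N6-O4 and C3-O1 opens the five-membered ring at two places and frees C3, with O4 and the exocyclic oxygen, as carbon dioxide. C5, N6 and O1 stay linked and make up the isocyanate unit on C7, where C5-O1 rises to a double bond. In the carbon dioxide, O4-C3 rises to a double bond.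

The drawing gives no energies. How high does the saddle point of this change lie above the reactant? How far does that height differ from one level of theory to another? And what energy separates the two sides of the step?

The saddle point and the minima on both sides were optimised at B3LYP-D3(BJ)/def2-SVP. The other two levels in this comparison are single points on those geometries. Unless something else is named, an energy here is an electronic energy at B3LYP-D3(BJ)/def2-SVP in the gas phase, and a barrier is counted from the reactant at its lowest located minimum. The comparison starts with the shifts, one single-point level at a time. In electronic energy in the gas phase, the change from B3LYP-D3(BJ)/def2-SVP to M06-2X/6-311+G(d,p)//B3LYP-D3(BJ)/def2-SVP raises the barrier, counted from the reactant at its lowest located minimum, by 4.9 kcal/mol. In electronic energy in the gas phase, the change from B3LYP-D3(BJ)/def2-SVP to ωB97X-D/def2-SVP//B3LYP-D3(BJ)/def2-SVP raises the barrier, counted from the reactant at its lowest located minimum, by 7.0 kcal/mol. For the barriers themselves, with the saddle point and the minima on both sides kept as optimised at B3LYP-D3(BJ)/def2-SVP, the barrier in electronic energy above the reactant at its lowest located minimum in the gas phase comes to 42.2 kcal/mol at B3LYP-D3(BJ)/def2-SVP, 47.1 kcal/mol at M06-2X/6-311+G(d,p) and 49.2 kcal/mol at ωB97X-D/def2-SVP.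

The remaining question concerns the two sides of the step, with the dioxazolone on one side and carbon dioxide and the isocyanate on the other. The calculation returns a reaction energy in electronic energy between the separate, relaxed molecules of the two sides at B3LYP-D3(BJ)/def2-SVP in the gas phase that comes to -41.4 kcal/mol. Next comes a reaction energy in electronic energy between the separate, relaxed molecules of the two sides at M06-2X/6-311+G(d,p)//B3LYP-D3(BJ)/def2-SVP in the gas phase that comes to -41.7 kcal/mol. The third figure is a reaction energy in electronic energy between the separate, relaxed molecules of the two sides at ωB97X-D/def2-SVP//B3LYP-D3(BJ)/def2-SVP in the gas phase that comes to -40.2 kcal/mol.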